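`O=[C:8]1[CH:4]=[CH:3]N[CH2:6]1`

I start with the ring in which the bonds change. At the saddle point the reacting atoms C6, C3, C4 and C8 form a ring of four atoms. Let me see where that ring comes from.

The reactant is `O=[C:8]1[CH:4]=[CH:3]N[CH2:6]1`. It is a ring of five atoms as drawn: the carbonyl carbon C8, then C4, then C3, then the nitrogen, then the methylene C6, which is joined to C8 again. C4 and C3 share a double bond. The oxygen hangs on C8.

The product is `O=[C:8]=[CH:4][CH:3]1N[CH2:6]1`. Here C3, the nitrogen and C6 make a ring of three atoms as drawn. C4 stands outside it, and C8 is the end of a chain with a double bond on either side.

Now I list the changes. C6-C8 breaks. C6-C3 forms. So the methylene carbon leaves the carbonyl carbon and attaches to the carbon next to nitrogen. C8-C4 rises to a double bond. C3-C4 drops to a single bond. One bond forms, one bond breaks, two change their order. That is the whole step, and I commit to it.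

What is open? How high is the barrier for moving C6 across? How much energy separates the two ends of the path? And how far does the answer depend on the level that is asked?

I need a convention now: barriers are counted from the minimum at the reactant end of the path; unless something else is named they are given in electronic energy, in the gas phase, at B3LYP-D3(BJ)/def2-SVP. The saddle point and the minima on both sides were optimised there, and every other level is a single point on those structures.

I take the geometry's own level as my start. The calculation finds an 85.9 kcal/mol barrier in electronic energy above the minimum at the reactant end of the path at B3LYP-D3(BJ)/def2-SVP in the gas phase. Along with it comes a 42.2 kcal/mol reaction energy in electronic energy between the minima at the two ends of the path at B3LYP-D3(BJ)/def2-SVP in the gas phase.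

Next I keep the basis set and take away the dispersion term. That single point yields an 85.4 kcal/mol barrier in electronic energy above the minimum at the reactant end of the path at B3LYP/def2-SVP//B3LYP-D3(BJ)/def2-SVP in the gas phase. As for the shift, set against B3LYP-D3(BJ)/def2-SVP, B3LYP/def2-SVP//B3LYP-D3(BJ)/def2-SVP moves the barrier, counted from the minimum at the reactant end of the path, by 0.5 kcal/mol, which counts as about the same, both in electronic energy in the gas phase. For the two ends I get a 41.3 kcal/mol reaction energy in electronic energy between the minima at the two ends of the path at B3LYP/def2-SVP//B3LYP-D3(BJ)/def2-SVP in the gas phase.

Now the two levels with the other basis set. One of them returns an 86.9 kcal/mol barrier in electronic energy above the minimum at the reactant end of the path at M06-2X/def2-TZVP//B3LYP-D3(BJ)/def2-SVP in the gas phase. Its value for the two ends is a 35.1 kcal/mol reaction energy in electronic energy between the minima at the two ends of the path at M06-2X/def2-TZVP//B3LYP-D3(BJ)/def2-SVP in the gas phase.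

One level remains. For the climb it has an 88.2 kcal/mol barrier in electronic energy above the minimum at the reactant end of the path at ωB97M-V/def2-TZVP//B3LYP-D3(BJ)/def2-SVP in the gas phase. Between the ends it has a 37.6 kcal/mol reaction energy in electronic energy between the minima at the two ends of the path at ωB97M-V/def2-TZVP//B3LYP-D3(BJ)/def2-SVP in the gas phase. What is the shift here? Set against B3LYP-D3(BJ)/def2-SVP, ωB97M-V/def2-TZVP//B3LYP-D3(BJ)/def2-SVP raises the barrier, counted from the minimum at the reactant end of the path, by 2.4 kcal/mol, both in electronic energy in the gas phase.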